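The ethoxy member: `CCO[C:7]1=[CH:1][C:5](C)(C)[S:8][CH:9]=[CH:6]1>>CCO/[C:7]([CH:1]=[C:5](C)C)=[CH:6]/[CH:9]=[S:8]`. The 3,5-difluorophenyl member: `C[C:5]1(C)[CH:1]=[C:7](c2cc(F)cc(F)c2)[CH:6]=[CH:9][S:8]1>>C[C:5](C)=[CH:1]/[C:7](c1cc(F)cc(F)c1)=[CH:6]\[CH:9]=[S:8]`. Each of the two reactions drawn here, read from left to right, is a six-electron ring opening of a 2H-thiopyran, in which the bond from sulfur to the saturated ring carbon breaks, to an open-chain thiocarbonyl compound with a cis middle double bond.

Same in both: the ring skeleton and everything that happens to it. Each reactant is a six-membered ring holding one sulfur. Going round from sulfur: S8, then C5 with its two methyl groups, then C1, C7, C6 and C9, which closes back onto S8. The ring double bonds are C1-C7 and C6-C9.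

One bond breaks, S8-C5, and no bond forms anywhere. C1-C7 drops to a single bond and C6-C9 drops to a single bond. C5-C1 rises to a double bond, C7-C6 rises to a double bond, and S8-C9 rises to a double bond.

The changed group is the substituent on C7. In the ethoxy member, C7 carries an ethoxy group through its oxygen; in the 3,5-difluorophenyl member, it carries a phenyl ring with two fluorine atoms, attached through a ring carbon. C7 is neither end of the breaking bond and keeps its three neighbours: C1, C6 and the substituent. It stands next to C1, which is bonded to C5, so C7 lies two bonds from C5 and three from S8.

Each product is an open chain: S8 double-bonded to C9, then C6, C7 and C1, with C5 at the other end, still holding its two methyl groups. The substituent stays on C7, mid-chain.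

The geometries come from B3LYP-D3(BJ)/def2-SVP for both kinds of energy, the harmonic frequencies from the same level; the level B3LYP-D3(BJ)/def2-SVP and the gas phase hold for every barrier here; for either member a barrier is the height above the reactant at its lowest located minimum; gaps of 1.0 kcal/mol or less are left uncalled; for the free energies every molecule counts as an ideal gas at 1 atm and 298.15 K.

In electronic energy, the ethoxy member has a barrier of 19.8 kcal/mol and the 3,5-difluorophenyl member one of 21.6 kcal/mol, a gap of 1.8 kcal/mol with the ethoxy member as the lower.

In free energy the calculation gives 18.2 kcal/mol for the ethoxy member and 20.1 kcal/mol for the 3,5-difluorophenyl member; the gap is 1.9 kcal/mol, and the lower barrier is the ethoxy member's.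

Going from electronic energy to free energy, the barrier of the ethoxy member moves by -1.6 kcal/mol, that of the 3,5-difluorophenyl member by -1.5 kcal/mol; the gap between the two, counted as the 3,5-difluorophenyl member's barrier less the ethoxy member's, changes from +1.8 kcal/mol to +1.9 kcal/mol, by 0.1 kcal/mol.

For the 263 pairs counted in this class, which 242 reactions make up, the same change of the kind of energy moves a barrier by 1.6 kcal/mol in the median and a pair's gap by 0.2 kcal/mol, sizes without sign; eight of ten gaps move by 0.7 kcal/mol or less; of the 160 pairs whose gap is called in electronic energy, the order is kept in free energy by 150, turned round by none and too close to call for 10; this pair is among those counted.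

Turning to a further pair of the class, the gap in electronic energy carries over to free energy as it is, within 0.7 kcal/mol in eight cases of ten; a single barrier is another matter: its median move, 1.6 kcal/mol, is at least twice the gap's, 0.2 kcal/mol; the 0.7 kcal/mol comes from the spread of the gaps' moves and holds nothing of the error of the harmonic treatment.

With 0.1 kcal/mol, the move of this pair's gap lies within the 0.7 kcal/mol that eight of ten keep; the ethoxy member has the lower barrier in electronic energy and in free energy alike: the order holds.

How often such an estimate holds was counted on some computed cases of the class; for further cases it may hold less often.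

The electronic barriers are better taken from ωB97M-V/def2-TZVP, which on the same geometries gives 28.4 kcal/mol for the ethoxy member and 30.2 kcal/mol for the 3,5-difluorophenyl member.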